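What sits on and next to the reacting atoms? The reactant `CC(C)[C:9]1=[C:7](Cl)[CH2:5][O:6][C:2](=O)[CH2:4]1` carries an isopropyl group on C9 and a chlorine atom on C7, and these two carbons share the one carbon-carbon double bond of the ring. Next to them stand two methylene carbons: C5 on C7 and C4 on C9. C5 is bonded to the ring oxygen O6, and C4 to the carbonyl carbon C2, so O6 and C2 belong to the ester group.

What is the step as drawn? It is `CC(C)[C:9]1=[C:7](Cl)[CH2:5][O:6][C:2](=O)[CH2:4]1>>CC(C)[C:9]([C:7](Cl)=[CH2:5])=[CH2:4].O=[C:2]=[O:6]`.

The step drawn here, read from left to right, is a retro-hetero-Diels-Alder loss of carbon dioxide from a 3,6-dihydro-2-pyranone to a diene.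

What ring do these atoms make? The reactant has a ring of six atoms, in the order C9, C7, C5, O6, C2, C4, and every one of the six is a reacting atom. The oxygen of the carbonyl group stands outside the ring, on C2.

Which bonds break? Two single bonds of the ring break, C4-C2 and C5-O6. They flank the O6-C2 link, and this pair of atoms leaves the ring as one unit.

Which bonds change their order? C4-C9 rises to a double bond, and so does C7-C5. C9-C7 drops to a single bond. O6-C2 rises to a double bond.

What is new in the products? No ring remains. The diene `[CH2:5]=[C:7](Cl)[C:9](=[CH2:4])C(C)C` has C4 and C5 as its two methylene ends, with the isopropyl group still on C9 and the chlorine atom still on C7. In carbon dioxide, `O=[C:2]=[O:6]`, C2 now bears two doubly bonded oxygens.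

The geometries come from B3LYP-D3(BJ)/def2-SVP; the barriers, electronic energies in the gas phase, count from the reactant at its lowest located minimum.

This step's barrier is 41.9 kcal/mol at B3LYP/def2-SVP and 40.0 kcal/mol at B3LYP-D3(BJ)/def2-SVP: it moves by -1.9 kcal/mol.

The class's own record, 476 steps computed alike: a median move of -1.0 kcal/mol, eight of ten from -1.7 kcal/mol to -0.1 kcal/mol: this step lies under the lower end of that span.

In eight of ten or more of these steps the class's median, added to the barrier at B3LYP/def2-SVP, gave the barrier at B3LYP-D3(BJ)/def2-SVP to within 0.9 kcal/mol: on a next step of the class computed alike allow for that much.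

Tried on this step: 40.9 kcal/mol expected, 40.0 kcal/mol found at B3LYP-D3(BJ)/def2-SVP: off by 0.9 kcal/mol, inside the allowance.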